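Let me read the drawing: `C[C@@]1(CO)C[C@H:4]2[C:5](=O)[O:3][C@@H:9]1[CH:6]=[CH:1]2>>O=[C:5]=[O:3].C[C@@]1(CO)C[CH:4]=[CH:1][CH:6]=[CH:9]1`. C4 is a bridgehead. It carries the carbonyl carbon C5, the alkene carbon C1 and a ring methylene. C9 is the other bridgehead. It carries the ring oxygen O3, the alkene carbon C6 and a quaternary carbon with a methyl group and a hydroxymethyl group. C5 and O3 form the bridge that links C4 to C9. The ring methylene is bonded to that quaternary carbon, so a third bridge of two carbons links the bridgeheads as well.

Now I commit to the changes. C4-C5 breaks. C9-O3 breaks. Each bridgehead loses one neighbour. O3-C5 rises to a double bond, and carbon dioxide leaves. C4-C1 rises to a double bond. C6-C9 rises to a double bond. C1-C6 drops to a single bond. No hydrogen moves. The methyl and hydroxymethyl groups stay on their carbon. What stays behind is a six-membered carbon ring with two double bonds. As drawn, from left to right, this step is a retro-Diels-Alder loss of carbon dioxide from the bicyclic adduct of a 2-pyrone and an alkene.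

One saddle point stands between these structures. I want its height, and I have to pin down what that height means. From which zero do I count? What happens to the number on another level? What does a continuum medium do to it?

I need a convention now. Unless something else is named, an energy here is an electronic energy at ωB97M-V/def2-TZVP on geometries from B3LYP-D3(BJ)/def2-SVP in the gas phase and a barrier is counted from the reactant at its lowest located minimum. This step carries a barrier of 36.9 kcal/mol above the reactant at its lowest located minimum, in electronic energy at ωB97M-V/def2-TZVP//B3LYP-D3(BJ)/def2-SVP in the gas phase.

Next, the zero. The reactant is one molecule. The minimum at the reactant end of the path is a starting point of its own. The second count comes to a barrier of 36.9 kcal/mol above the minimum at the reactant end of the path, in electronic energy at ωB97M-V/def2-TZVP//B3LYP-D3(BJ)/def2-SVP in the gas phase.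

Now the level. I keep the structures and change the method. Level after level on the same structures (the saddle point and the minima on both sides, from B3LYP-D3(BJ)/def2-SVP), the barrier in electronic energy above the reactant at its lowest located minimum in the gas phase reads 30.3 kcal/mol at B3LYP-D3(BJ)/def2-SVP, 36.6 kcal/mol at M06-2X/6-311+G(d,p), 35.5 kcal/mol at PBE0-D3(BJ)/def2-SVP and 36.9 kcal/mol at ωB97M-V/def2-TZVP. I take the shifts one at a time, against the level of the geometry. In electronic energy in the gas phase, the change from B3LYP-D3(BJ)/def2-SVP to M06-2X/6-311+G(d,p)//B3LYP-D3(BJ)/def2-SVP raises the barrier, counted from the reactant at its lowest located minimum, by 6.3 kcal/mol. Next, in electronic energy in the gas phase, the change from B3LYP-D3(BJ)/def2-SVP to PBE0-D3(BJ)/def2-SVP//B3LYP-D3(BJ)/def2-SVP raises the barrier, counted from the reactant at its lowest located minimum, by 5.2 kcal/mol.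

Last, the medium. I begin with the polar solvent and its two models. Going from the gas phase to a conductor-like polarizable continuum model of acetonitrile at B3LYP-D3(BJ)/def2-SVP, in electronic energy, lowers the barrier, counted from the reactant at its lowest located minimum, by 1.6 kcal/mol. Beside it, going from the gas phase to the SMD (solvation model based on density) continuum model of acetonitrile at B3LYP-D3(BJ)/def2-SVP, in electronic energy, lowers the barrier, counted from the reactant at its lowest located minimum, by 1.2 kcal/mol. I turn to the second solvent. Going from the gas phase to a conductor-like polarizable continuum model of toluene at B3LYP-D3(BJ)/def2-SVP, in electronic energy, moves the barrier, counted from the reactant at its lowest located minimum, by 0.8 kcal/mol: the two values count as about the same. And going from the gas phase to the SMD (solvation model based on density) continuum model of toluene at B3LYP-D3(BJ)/def2-SVP, in electronic energy, moves the barrier, counted from the reactant at its lowest located minimum, by 0.5 kcal/mol: the two values count as about the same.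

That leaves the far end of the path, with carbon dioxide and the ring apart. The step has a reaction energy of -8.7 kcal/mol between the minima at the two ends of the path, in electronic energy at B3LYP-D3(BJ)/def2-SVP in the gas phase. It has a reaction energy of -6.7 kcal/mol between the minima at the two ends of the path, in electronic energy at ωB97M-V/def2-TZVP//B3LYP-D3(BJ)/def2-SVP in the gas phase.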